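`O=[C:7]1[O:6][CH2:8][CH:5]=[CH:1][C@H:2]1C1CC1>>O=[C:7]=[O:6].C1CC1/[CH:2]=[CH:1]/[CH:5]=[CH2:8]`

`O=[C:7]1[O:6][CH2:8][CH:5]=[CH:1][C@@H:2]1c1ncco1>>O=[C:7]=[O:6].c1coc(/[CH:2]=[CH:1]/[CH:5]=[CH2:8])n1`

The two reactions drawn here belong to one class: read from left to right, each is a retro-hetero-Diels-Alder loss of carbon dioxide from a 3,6-dihydro-2-pyranone to a diene.

One thing differs between the two drawings: the group on C2. In the cyclopropyl member it is a three-membered carbon ring; in the oxazol-2-yl member it is a five-membered oxazole ring, attached through the carbon between its nitrogen and its oxygen. Each reactant is a six-membered ring holding one ester group and one carbon-carbon double bond. Going round the ring: C7 is the carbonyl carbon, O6 the ester oxygen, C8 a methylene, C5 and C1 the alkene carbons, and C2 the carbon bonded to C7. Two bonds break, C2-C7 and C8-O6, and the ring opens into two molecules. C2-C1 rises to a double bond, C5-C8 rises to a double bond, O6-C7 rises to a double bond, and C1-C5 drops to a single bond. Neither reaction draws a bond between atoms that start apart. The varied group sits directly on a reacting atom: C2 gives up its bond to C7 and keeps the group. One product is carbon dioxide, built from C7, O6 and the carbonyl oxygen. The other is a diene running C2, C1, C5, C8, with a methylene end at C8 and the varied group at C2.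

For either member a barrier is the height above the reactant at its lowest located minimum; the level and the medium stay the same throughout: B3LYP-D3(BJ)/def2-SVP, in the gas phase; gaps of 1.0 kcal/mol or less are left uncalled; one set of geometries, from B3LYP-D3(BJ)/def2-SVP, serves both kinds of energy, and the harmonic frequencies come from there too; 298.15 K and 1 atm, ideal gas, are the conditions of the free energies.

In electronic energy one finds a barrier of 38.8 kcal/mol for the cyclopropyl member and of 35.3 kcal/mol for the oxazol-2-yl member; the oxazol-2-yl member's is the lower by 3.5 kcal/mol.

For the cyclopropyl member the barrier in free energy is 36.8 kcal/mol, for the oxazol-2-yl member it is 33.2 kcal/mol: the two lie 3.6 kcal/mol apart, and the oxazol-2-yl member has the lower barrier.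

The cyclopropyl member's barrier moves by -2.0 kcal/mol from electronic energy to free energy, the oxazol-2-yl member's by -2.1 kcal/mol: the gap (the oxazol-2-yl member's barrier less the cyclopropyl member's) goes from -3.5 kcal/mol to -3.6 kcal/mol and so moves by 0.1 kcal/mol.

Among 387 counted pairs that 306 reactions of the class form, barriers move by 2.1 kcal/mol in the median, gaps by 0.5 kcal/mol, each taken without its sign; in eight of ten pairs the gap moves by 1.1 kcal/mol at most; of the 267 pairs whose gap is called in electronic energy, the order is kept in free energy by 242, turned round by 1 and too close to call for 24; this pair is among those counted.

As for a further pair of this class, the estimate of the gap in free energy is the gap in electronic energy, to within 1.1 kcal/mol in eight cases of ten; the barriers themselves move at least twice as far: 2.1 kcal/mol in the median against 0.5 kcal/mol; none of these numbers says how accurate the harmonic treatment is.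

For this pair the gap's move is 0.1 kcal/mol: within the 1.1 kcal/mol of eight in ten; the oxazol-2-yl member has the lower barrier in electronic energy and in free energy alike: the order holds.

How often such an estimate holds was counted on some computed cases of the class; for further cases it may hold less often.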